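In `CC(C)(C)S[C:4]([O:6][CH2:8][CH:2]=[CH2:1])=[S:9]>>CC(C)(C)S[C:4](=[O:6])[S:9][CH2:1][CH:2]=[CH2:8]`, the S9-C1 bond has to be made and the O6-C8 bond has to be broken. The step drawn here, read from left to right, is a concerted [3,3] rearrangement of an O-allylic thiono compound to the S-allylic thiolo compound. The reactant is a dithiocarbonate whose central carbon, C4, carries three heteroatoms: the doubly bound sulfur S9, the singly bound oxygen O6 and the sulfur of a tert-butylthio group. O6 bears the allyl chain, in which C8 is the methylene carbon attached to oxygen, C2 is a methine carbon and C1 is the terminal methylene carbon of the C2-C1 double bond. The reacting atoms run S9, C4, O6, C8, C2, C1, and the tert-butylthio group on C4 is the one substituent on this chain. At the saddle point these six atoms form a ring with a boat shape. In the product `[CH2:8]=[CH:2][CH2:1][S:9][C:4](=[O:6])SC(C)(C)C`, C4-O6 rises to a double bond and S9-C4 drops to a single bond, which leaves C4 as a carbonyl carbon between two sulfur atoms. C2-C1 drops to a single bond and C8-C2 rises to a double bond. The allyl chain is now bound to S9 through C1, with C8 as its terminal methylene carbon. Gas phase, electronic energies, barriers from the reactant at its lowest located minimum; the geometries come from B3LYP-D3(BJ)/def2-SVP. At B3LYP-D3(BJ)/def2-SVP this step's barrier is 24.7 kcal/mol, at B3LYP-D3(BJ)/def2-TZVP 23.7 kcal/mol: a move by -1.0 kcal/mol. For that change the class's median is -1.4 kcal/mol over 201 steps computed alike; eight of ten lie between -2.1 kcal/mol and -0.8 kcal/mol; this step lies inside that span. For a next step of this class computed alike, add the class's median to its barrier at B3LYP-D3(BJ)/def2-SVP and allow 0.7 kcal/mol either way for the barrier at B3LYP-D3(BJ)/def2-TZVP: the sum lay that near in eight of ten or more of the steps counted. Left as it stands, this step's 24.7 kcal/mol at B3LYP-D3(BJ)/def2-SVP lies 1.0 kcal/mol from its barrier at B3LYP-D3(BJ)/def2-TZVP; once the median is added the distance is 0.4 kcal/mol (the sum: 23.3 kcal/mol): within the allowance. None of the 201 steps counted is this step.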